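Let us put the step on the board: `CC[N+:7](=[CH2:1])[O-:5].Brc1ccc([C:2]#[CH:6])cc1>>CC[N:7]1[CH2:1][CH:6]=[C:2](c2ccc(Br)cc2)[O:5]1`. Two bonds have to be made, C1-C6 and O5-C2, and none of the drawn bonds is broken outright. C1-N7 drops to a single bond, and C6-C2 goes from a triple bond on the left to a double bond on the right. The step drawn here, read from left to right, is a 1,3-dipolar cycloaddition of a nitrone to an alkyne. On the left, C1 is the methylene end of the nitrone, O5 carries the negative formal charge, and N7, with its ethyl group, carries the positive one. C6 is the alkyne carbon with the hydrogen, and C2 holds the bromophenyl ring. On the right, N7, C1, C6, C2 and O5 make up a five-membered ring, and the formal charges are gone.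

The saddle point and the minima on both sides were optimised at B3LYP-D3(BJ)/def2-SVP in the gas phase, and every other level we take up today is a single point on those geometries. Two questions go on the board. How high is the barrier? And how far does that number differ from one level to the next?

Energies are given in electronic energy at B3LYP-D3(BJ)/def2-SVP in the gas phase and a barrier is counted from the separated molecules, unless something else is named. For the geometry's own level, the calculation gives the step a 6.7 kcal/mol barrier at B3LYP-D3(BJ)/def2-SVP in the gas phase, in electronic energy, above the separated molecules. The step as a whole comes with a reaction energy of -50.8 kcal/mol at B3LYP-D3(BJ)/def2-SVP in the gas phase, in electronic energy, between the separate, relaxed molecules of the two sides.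

We take the basis set first and hold on to the functional. That single point carries an 11.2 kcal/mol barrier at B3LYP-D3(BJ)/def2-TZVP//B3LYP-D3(BJ)/def2-SVP in the gas phase, in electronic energy, above the separated molecules. Set against where we started, in electronic energy in the gas phase, the change from B3LYP-D3(BJ)/def2-SVP to B3LYP-D3(BJ)/def2-TZVP//B3LYP-D3(BJ)/def2-SVP raises the barrier, counted from the separated molecules, by 4.5 kcal/mol. For the step as a whole we now write down a reaction energy of -42.9 kcal/mol at B3LYP-D3(BJ)/def2-TZVP//B3LYP-D3(BJ)/def2-SVP in the gas phase, in electronic energy, between the separate, relaxed molecules of the two sides.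

Now we keep that basis set and exchange the functional. What does the next level give? The calculation arrives at a 13.5 kcal/mol barrier at M06-2X/def2-TZVP//B3LYP-D3(BJ)/def2-SVP in the gas phase, in electronic energy, above the separated molecules. Set against our starting point, in electronic energy in the gas phase, the change from B3LYP-D3(BJ)/def2-SVP to M06-2X/def2-TZVP//B3LYP-D3(BJ)/def2-SVP raises the barrier, counted from the separated molecules, by 6.8 kcal/mol. The step as a whole has a reaction energy of -48.8 kcal/mol at M06-2X/def2-TZVP//B3LYP-D3(BJ)/def2-SVP in the gas phase, in electronic energy, between the separate, relaxed molecules of the two sides.

One functional remains on the board, on the same basis set. Here the step has a 12.5 kcal/mol barrier at ωB97M-V/def2-TZVP//B3LYP-D3(BJ)/def2-SVP in the gas phase, in electronic energy, above the separated molecules. Across the arrow we find a reaction energy of -50.9 kcal/mol at ωB97M-V/def2-TZVP//B3LYP-D3(BJ)/def2-SVP in the gas phase, in electronic energy, between the separate, relaxed molecules of the two sides. Against our starting point once again, in electronic energy in the gas phase, the change from B3LYP-D3(BJ)/def2-SVP to ωB97M-V/def2-TZVP//B3LYP-D3(BJ)/def2-SVP raises the barrier, counted from the separated molecules, by 5.8 kcal/mol.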